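Question: for `[H]/[N:8]=[N:3]\C.C[NH:7][CH2:4][NH2:9]>>[NH:9]=[CH2:4].C[N:3]([NH2:8])[NH:7]C`, where along the path does the transition state lie, how high is it, and how do the changing bonds share the path?

Start with the structures as drawn. The diazene `[H]/[N:8]=[N:3]\C` has a nitrogen-nitrogen double bond; N3 bears a methyl group and N8 bears a hydrogen. The aminal `C[NH:7][CH2:4][NH2:9]` has a methylene carbon, C4, between two nitrogens. N7 bears a methyl group and a hydrogen. N9 is a terminal amino nitrogen, and H9 is one of its hydrogens. The products are the imine `C=N` and the three-nitrogen chain `C[NH:7][N:3](C)[NH2:8]`, in which N3 bears a methyl group, the amino nitrogen N8 and the methylamino nitrogen N7.

The list of bond changes can be read from this. H9-N8 forms and N7-N3 forms. N9-H9 breaks and C4-N7 breaks. C4-N9 rises to a double bond, and N3-N8 drops to a single bond. The reacting atoms H9, N8, N3, N7, C4 and N9 make up a ring of six atoms at the transition state.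

What would one expect from the structures alone? The forecaster reasoned that neither partner is activated. It reasoned that the carbon-nitrogen bond to be broken is an ordinary single bond, helped only by the lone pair on N9. The forecaster judged the new nitrogen-nitrogen bond to be a poor reward, since two nitrogens with lone pairs would repel each other. A neutral cyclic transfer of this sort was therefore expected to carry a high barrier. On the sequence, the forecaster pictured the lone pair on N9 pushing N7 off C4 as H9 starts toward N8, so that the carbon-nitrogen bond would lengthen while N7 is still distant from N3. The nitrogen-nitrogen bond was expected to close only afterwards. The forecaster concluded that the path would run in two stages through a single saddle and that the transition state would be late.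

Now the calculation, from the reactant end. Two conventions come first: barriers are counted from the complex of the two partners; unless something else is named they are given in electronic energy, in the gas phase, at B3LYP-D3(BJ)/def2-SVP, and by bond order is meant the Wiberg bond order in the IAO basis. A point on the climb lets us look at both new contacts and both old bonds side by side: at 25% of the stretch of the path in which the bonds change the electronic energy at B3LYP-D3(BJ)/def2-SVP in the gas phase is 27.2 kcal/mol above the complex of the two partners, with H9-N8 at 1.69 Å (bond order 0.13), N7-N3 at 1.99 Å (0.26), N9-H9 at 1.04 Å (0.79), C4-N7 at 1.55 Å (0.90).

Next, the top of the path. The saddle point stands at a barrier of 52.2 kcal/mol in electronic energy above the complex of the two partners at B3LYP-D3(BJ)/def2-SVP in the gas phase, and a single-point energy on the same geometry yields a barrier of 59.8 kcal/mol in electronic energy above the complex of the two partners at ωB97M-V/def2-TZVP//B3LYP-D3(BJ)/def2-SVP in the gas phase. As to the height, the blind forecast of 40.0 kcal/mol for the barrier in electronic energy above the complex of the two partners at B3LYP-D3(BJ)/def2-SVP in the gas phase lies 12.2 kcal/mol under the calculated value. The transition state lies at 46% of the stretch of the path in which the bonds change. On this location, the blind forecast that the transition state would be late does not hold: judged by how far the bond changes have come, the transition state is central.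

Beyond the saddle the thing to look at is what remains of the aminal's two old bonds and where the two new bonds stand: at 76% of the stretch of the path in which the bonds change the electronic energy at B3LYP-D3(BJ)/def2-SVP in the gas phase is 36.0 kcal/mol above the complex of the two partners, with H9-N8 at 1.04 Å (bond order 0.81), N7-N3 at 1.48 Å (0.94), N9-H9 at 1.82 Å (0.11), C4-N7 at 2.06 Å (0.25).

How do the bonds share the path? For the two new bonds, along the path N7-N3 and H9-N8 change together. For the hydrogen on its way between the two nitrogens, along the path N9-H9 and H9-N8 change together. N7-N3 reaches half of its change at 41% of the stretch of the path in which the bonds change, whereas C4-N7 reaches half of its change at 55% of that stretch. The blind forecast that C4-N7 would change before N7-N3 along the path has the numbers leaning against it: they put N7-N3 ahead, though not by enough on every measure for a firm call. Regarding the number of stages, the forecast that the path would run in two stages does not hold: the path runs in one stage.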